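The two partners are `C[C:4](Cl)=[C:7]=O` and `CO[C@@H](C)[CH:1]=[O:9]`. In the ketene, C4 carries a methyl group and a chlorine atom, and it is doubly bonded to C7, which in turn is doubly bonded to its own oxygen. In the aldehyde, C1 bears one hydrogen, is doubly bonded to O9, and sits next to a stereocentre that holds a methoxy group and a methyl group.

The product is `CO[C@@H](C)[C@@H:1]1[C@:4](C)(Cl)[C:7](=O)[O:9]1`. Its ring has four members: C1, C4, C7 and O9. Two bonds are new. C4-C1 forms, and C7-O9 forms. C4-C7 drops to a single bond, and C1-O9 drops to a single bond as well. C7 keeps its outer oxygen as a carbonyl group, so the ring is a lactone. C4 ends as a carbon with four different neighbours, and so does C1.

Several things are open. Where do the four ring atoms stand at the beginning of the stretch in which the bonds change, and what is the energy there? Where on that stretch does the transition state lie, and how high is it? Does the path run through in one go? Which of the two new bonds has come further at the top? And how does the ring look near the end?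

Two conventions are needed for the answers. On the bonding side, charges are IAO charges and bond orders are Wiberg bond orders in the IAO basis. On the energy side, what follows is electronic energy at B3LYP-D3(BJ)/def2-SVP in the gas phase wherever nothing else is named, with each barrier counted from the complex of the two partners.

Look at the two gaps that are to close, one between the two carbon atoms and one between carbon and oxygen. The calculation gives a point near the reactant end: 3% into the stretch of the path in which the bonds change, the electronic energy at B3LYP-D3(BJ)/def2-SVP in the gas phase stands at 13.7 kcal/mol above the complex of the two partners; C4-C1 is 2.44 Å long (bond order 0.08), C7-O9 is 2.48 Å long (0.03).

Next comes the position of the saddle point. According to the calculation, the transition state lies at 34% of the stretch of the path in which the bonds change. As a verdict on that position, judged by how far the bond changes have come, the transition state is early.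

How high is the top? The calculation gives a barrier of 23.6 kcal/mol in electronic energy above the complex of the two partners at B3LYP-D3(BJ)/def2-SVP in the gas phase. A single-point energy on the same geometry gives a barrier of 24.7 kcal/mol in electronic energy above the complex of the two partners at ωB97M-V/def2-TZVP//B3LYP-D3(BJ)/def2-SVP in the gas phase.

Is there any resting place along the way? In the calculation, the path runs in one stage.

What of the two new bonds at the top? By the bond orders, at the transition state, C4-C1 is further along than C7-O9. Each bond also has its own midpoint: C4-C1 reaches half of its change at 42% of the stretch of the path in which the bonds change, and C7-O9 reaches half of its change at 55% of that stretch.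

What remains is the product end, where the four-membered ring is to be inspected, again through the same two contacts. The calculation places a point there: 97% into the stretch of the path in which the bonds change, the electronic energy at B3LYP-D3(BJ)/def2-SVP in the gas phase stands at -20.6 kcal/mol above the complex of the two partners; C4-C1 is 1.61 Å long (bond order 0.92), C7-O9 is 1.40 Å long (0.96).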